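How high is the barrier of this step at each of four levels of theory, and how far does each value stand from the level at which the geometries were found?

At the saddle point of the step `C[C:6](=[NH:2])[O:8][CH2:1]/[CH:9]=[CH:4]/c1ccc(Br)cc1>>C[C:6]([NH:2][C@@H:4](c1ccc(Br)cc1)[CH:9]=[CH2:1])=[O:8]`, the reacting atoms N2, C6, O8, C1, C9 and C4 form a ring of six atoms, and its shape is chair. Read along the drawn reactant, the chain runs from the imine nitrogen N2 through C6, which carries the methyl group, to the oxygen O8, then through the methylene carbon C1 to C9 and C4, the two carbons of the alkene. C4 bears the bromophenyl ring. The two ends of the chain, N2 and C4, share no bond in the reactant. The new bond N2-C4 forms, and O8-C1 breaks. C6-O8 rises to a double bond, and N2-C6 drops to a single bond. On the other side of the chain, C1-C9 rises to a double bond, and C9-C4 drops to a single bond. The drawn product has N2 on C4, a terminal alkene between C9 and C1, and a carbonyl group at C6.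

The step drawn here, read from left to right, is a [3,3]-sigmatropic rearrangement of an allylic imidate to an amide (the Overman type).

The saddle point and the minima on both sides were optimised at B3LYP-D3(BJ)/def2-SVP, and every other level named here is a single point on those geometries. What barrier does the level of the geometries give, and what do the other three give? The level is B3LYP-D3(BJ)/def2-SVP in the gas phase, the energies are given in electronic energy and a barrier is counted from the reactant at its lowest located minimum, unless something else is named. For the climb from the reactant, the calculation arrives at a barrier of 37.2 kcal/mol at B3LYP-D3(BJ)/def2-SVP in the gas phase, in electronic energy, above the reactant at its lowest located minimum. A change of basis set alone brings a barrier of 36.2 kcal/mol at B3LYP-D3(BJ)/6-31G(d)//B3LYP-D3(BJ)/def2-SVP in the gas phase, in electronic energy, above the reactant at its lowest located minimum. A second functional on the original basis set brings a barrier of 40.7 kcal/mol at PBE0-D3(BJ)/def2-SVP//B3LYP-D3(BJ)/def2-SVP in the gas phase, in electronic energy, above the reactant at its lowest located minimum. A third functional on that basis set brings a barrier of 43.6 kcal/mol at ωB97X-D/def2-SVP//B3LYP-D3(BJ)/def2-SVP in the gas phase, in electronic energy, above the reactant at its lowest located minimum.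

What of the step from end to end? The level of the geometries yields a reaction energy of -14.7 kcal/mol at B3LYP-D3(BJ)/def2-SVP in the gas phase, in electronic energy, between the reactant and the product, each at its lowest located minimum. The other basis set yields a reaction energy of -12.8 kcal/mol at B3LYP-D3(BJ)/6-31G(d)//B3LYP-D3(BJ)/def2-SVP in the gas phase, in electronic energy, between the reactant and the product, each at its lowest located minimum. The remaining two levels yield a reaction energy of -15.9 kcal/mol at PBE0-D3(BJ)/def2-SVP//B3LYP-D3(BJ)/def2-SVP in the gas phase, in electronic energy, between the reactant and the product, each at its lowest located minimum and a reaction energy of -17.0 kcal/mol at ωB97X-D/def2-SVP//B3LYP-D3(BJ)/def2-SVP in the gas phase, in electronic energy, between the reactant and the product, each at its lowest located minimum.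

That leaves the shifts of the barrier, taken in the same order. As for the other basis set, set against B3LYP-D3(BJ)/def2-SVP, B3LYP-D3(BJ)/6-31G(d)//B3LYP-D3(BJ)/def2-SVP moves the barrier, counted from the reactant at its lowest located minimum, by 1.0 kcal/mol: the two values count as about the same; both barriers are in electronic energy in the gas phase. As for the second functional, set against B3LYP-D3(BJ)/def2-SVP, PBE0-D3(BJ)/def2-SVP//B3LYP-D3(BJ)/def2-SVP raises the barrier, counted from the reactant at its lowest located minimum, by 3.5 kcal/mol; both barriers are in electronic energy in the gas phase. As for the third, set against B3LYP-D3(BJ)/def2-SVP, ωB97X-D/def2-SVP//B3LYP-D3(BJ)/def2-SVP raises the barrier, counted from the reactant at its lowest located minimum, by 6.4 kcal/mol; both barriers are in electronic energy in the gas phase.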